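What could the forecaster see, and what not? It saw the two structures, the bonds that change, the level and the medium, and it saw no number of the calculation. Here is the reaction: `CC(C)(C)[C:9]#[N+:6][S-:3].C[C:4]1=[CH:1]C1>>CC(C)(C)[C:9]1=[N:6][S:3][C@H:1]2C[C@@:4]12C`. As drawn, from left to right, this step is a 1,3-dipolar cycloaddition of a nitrile sulfide to an alkene. Partner A is `CC(C)(C)[C:9]#[N+:6][S-:3]`, which bears S3, N6 and C9, and partner B is `C[C:4]1=[CH:1]C1`, which bears C1 and C4.

What can be read off the drawings themselves? In partner A, S3 is bonded to N6, N6 is triply bonded to C9, and C9 carries the tert-butyl group. The formal charges stand plus on N6 and minus on S3. Partner B is a three-membered ring with a methyl group. Its double bond joins C4 and C1, and the methyl group is attached to C4. Two bonds form, C9-C4 and S3-C1. C4-C1 drops to a single bond, and C9-N6 is drawn as a double bond in the product. The product is a five-membered ring fused to a three-membered ring.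

From these drawings the forecaster reasoned that both partners push the same way. It thought the dipole energetic and unstable, and it judged that the three-membered ring would pay back energy as soon as its double bond became single. The forecaster concluded that the barrier would be low and that the transition state would be early, with both new bonds still long. The forecaster argued that sulfur is large, so its partial bond to C1 should be the longer of the two. The tert-butyl group on C9 and the methyl group on C4 should press against each other and keep C9-C4 relatively long.

What has to be established before anything else? There must be a genuine saddle point between the two ends. The optimised structure has a single imaginary frequency of 334i cm-1. Along the path the bonds change in one stage.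

How long is C9-C4 at that point? The geometry shows C9-C4 at 2.45 Å at the transition state. The forecast of 2.32 Å for C9-C4 is 0.13 Å shorter than the calculated value and counts as a hit.

And the sulfur end? Here the geometry shows S3-C1 at 2.71 Å. The forecast of 2.45 Å for S3-C1 is 0.26 Å shorter than the calculated value.

What scale do these distances need? The finished bonds give it, with C9-C4 at 1.52 Å at the product end of the path and S3-C1 at 1.81 Å. Which of the two stretches carries the motion across the saddle point? C9-C4 makes up 74% of the stretching of the two forming bonds in the imaginary mode, and S3-C1 makes up 26% of the stretching of the two forming bonds in the imaginary mode.

Distances say nothing yet about cost. What does it take to bring the partners into this geometry, and what do they get back from each other? Energies are given in free energy (harmonic, 1 M) at ωB97M-V/def2-TZVP//B3LYP-D3(BJ)/def2-SVP in the gas phase, unless something else is named, and a barrier is counted from the complex of the two partners. The 9.9 kcal/mol of electronic energy to distort partner A, the 7.6 kcal/mol of electronic energy to distort partner B and the electronic interaction energy of -13.8 kcal/mol between them add up to the barrier of 3.7 kcal/mol in electronic energy above the separated molecules at B3LYP-D3(BJ)/def2-SVP in the gas phase. Between the two partners, the electronic distortion energy of partner B at B3LYP-D3(BJ)/def2-SVP in the gas phase, 7.6 kcal/mol, is smaller than that of partner A, 9.9 kcal/mol.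

How much energy is at stake over the whole step? The calculation arrives at a -56.9 kcal/mol reaction energy in free energy (harmonic, 1 M) between the minima at the two ends of the path at ωB97M-V/def2-TZVP//B3LYP-D3(BJ)/def2-SVP in the gas phase.

That leaves the height of the pass itself, the quantity the forecast named. In the calculation it is a barrier of 19.3 kcal/mol in free energy (harmonic, 1 M) above the complex of the two partners at ωB97M-V/def2-TZVP//B3LYP-D3(BJ)/def2-SVP in the gas phase. The blind forecast of 10.0 kcal/mol for the barrier in free energy (harmonic, 1 M) above the complex of the two partners at ωB97M-V/def2-TZVP//B3LYP-D3(BJ)/def2-SVP in the gas phase lies 9.3 kcal/mol under the calculated value.

Where has the electron density gone by the saddle point, and how much bond exists there? Two definitions are needed for that question. By bond order is meant the Wiberg bond order in the IAO basis, by charge the IAO charge, at B3LYP-D3(BJ)/def2-SVP.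

Take the charges atom by atom, each at both points. S3 carries -0.15 e on S3 at the reactant end of the path and 0.01 e on S3 at the transition state. C9 carries 0.11 e on C9 at the reactant end of the path and 0.10 e on C9 at the transition state. C4 carries 0.02 e on C4 at the reactant end of the path and -0.04 e on C4 at the transition state. C1 carries -0.16 e on C1 at the reactant end of the path and -0.15 e on C1 at the transition state.

What of the new bonds? The saddle point has a C9-C4 bond order of 0.19 and an S3-C1 bond order of 0.22. The two drawn multiple bonds stand at a C9-N6 bond order of 2.24 and a C4-C1 bond order of 1.65.

Does either new bond stand apart from the other? At the transition state, S3-C1 and C9-C4 are about equally far along, with a synchronicity of 0.94 at the transition state.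

How far along the path does all this place the structure? The two forming bonds have made 20% of their change in bond order on average at the transition state. The blind forecast that the transition state would be early holds: the saddle point is early.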